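Student: How high is the barrier when the hydroxyl group of `CC(O)C#CO` shifts to the other side of the triple bond, and what does the saddle point look like?

Tutor: Let us take a forecaster who saw only the structures. The forecaster pictured a hydroxyl shift in which the oxygen would bridge both carbons at once. With the carbon between them, that would give a four-membered ring.

Here is what the drawn structures say, in `C[CH:9]([C:6]#[C:1]O)[OH:8]>>C[CH:9]=[C:6]=[C:1](O)[OH:8]`. In the reactant O8 is bonded to C9, the carbon that also bears the methyl group. In the product O8 is bonded to C1, which already carries a hydroxyl group. So O8-C1 forms and C9-O8 breaks. C6 lies between C9 and C1, and the four reacting atoms O8, C9, C6 and C1 make up the ring.

On the barrier, the forecaster reasoned that a four-centre arrangement should be costly. It reasoned that the oxygen would have to reach C1 from the side while still partly held by C9, and that the alkyne would have to bend sharply. It thought that positive charge would build on C9, and mistakenly that only the methyl group would steady it, when the adjacent hydroxyl-bearing alkyne can also do so by conjugation. The forecaster argued that the lone pairs on O8 and the hydroxyl group on C1 should ease the cost somewhat, but it still expected a high barrier.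

On the look of the saddle point, the forecaster assumed that the two sides would differ little in energy, so it expected a central transition state. It expected O8 to stand roughly equally distant from C9 and C1, with both bonds stretched, and it guessed the breaking bond would be the longer by a small margin.

Now the calculation, geometry before energies. The saddle point shows lengths of 1.78 Å for O8-C1 and 1.84 Å for C9-O8 at the transition state. For the bond orders a convention is needed: charges are IAO charges and bond orders are Wiberg bond orders in the IAO basis, at B3LYP-D3(BJ)/def2-SVP on the data set's geometries. The calculation gives an O8-C1 bond order of 0.50 at the transition state and a C9-O8 bond order of 0.52. On how far each has come: O8-C1 has made 49% of its change in bond order, and C9-O8 has made 47% of its change in bond order. The carbon chain shows a C1-C6 bond order of 2.02 and a C9-C6 bond order of 1.23. The calculation also gives a synchronicity of 0.98 at the transition state.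

For the energies, the convention is this: unless something else is named, an energy here is an electronic energy at B3LYP-D3/TZVP in the gas phase, and a barrier is counted from the reactant as the data set optimised it on its own. The energies are the RGD1 data set's own, at B3LYP-D3/TZVP; the set assigned the saddle point to this reaction with a trained classifier and reports no path followed from it at a DFT level; bond orders and charges are ours, at B3LYP-D3(BJ)/def2-SVP on the data set's geometries. The calculation gives a barrier of 52.8 kcal/mol in electronic energy at B3LYP-D3/TZVP in the gas phase (above the reactant as the data set optimised it on its own). For the two sides it gives a reaction energy of -14.5 kcal/mol in electronic energy at B3LYP-D3/TZVP in the gas phase (between the molecules of the two sides, each as the data set optimised it on its own). At this level the two sides lie further apart in energy than the forecaster assumed, with the product the lower. The way back has a reverse barrier of 67.4 kcal/mol in electronic energy at B3LYP-D3/TZVP in the gas phase (above the product as the data set optimised it on its own).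

Now the verdicts, item by item. On the height: the blind forecast of 46.0 kcal/mol for the barrier in electronic energy at B3LYP-D3/TZVP in the gas phase (above the reactant as the data set optimised it on its own) came out 6.8 kcal/mol too low. On the position of the saddle point: the blind forecast that the transition state would be central holds: the transition state is central. On the forming bond: the blind forecast of 1.90 Å for O8-C1 at the transition state came out 0.12 Å too long, which counts as a hit. On the breaking bond: the forecast of 1.95 Å for C9-O8 came out 0.11 Å too long, which counts as a hit.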